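Student: For `COC(=O)C[N+:9](=[CH2:2])[O-:4].Clc1ccc([C:8]#[CH:3])cc1>>COC(=O)C[N:9]1[CH2:2][CH:3]=[C:8](c2ccc(Cl)cc2)[O:4]1`, what does "the barrier" actually mean, when one saddle point carries several numbers?

Tutor: Start with the bonds. C2-C3 and O4-C8 are the two new bonds. C2-N9 drops to a single bond, and C3-C8 goes from triple to double as drawn. The ring that closes holds N9, C2, C3, C8 and O4, five atoms in all. As drawn, from left to right, this step is a 1,3-dipolar cycloaddition of a nitrone to an alkyne. Two questions stay open: which kind of energy is quoted for the saddle point, and from which starting point is it counted?

Unless something else is named, barriers are counted from the separated molecules and given in electronic energy, in the gas phase, at ωB97M-V/def2-TZVP//B3LYP-D3(BJ)/def2-SVP. On that footing the step has a 9.3 kcal/mol barrier at ωB97M-V/def2-TZVP//B3LYP-D3(BJ)/def2-SVP in the gas phase, in electronic energy, above the separated molecules.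

Now walk through the kinds of energy, one at a time. Zero-point energy comes first, and the step then shows a 10.4 kcal/mol barrier at ωB97M-V/def2-TZVP//B3LYP-D3(BJ)/def2-SVP in the gas phase, in electronic energy with zero-point energy, above the separated molecules. Enthalpy is next, with a 10.0 kcal/mol barrier at ωB97M-V/def2-TZVP//B3LYP-D3(BJ)/def2-SVP in the gas phase, in enthalpy, above the separated molecules. Free energy brings a 23.3 kcal/mol barrier at ωB97M-V/def2-TZVP//B3LYP-D3(BJ)/def2-SVP in the gas phase, in free energy (harmonic, 1 atm), above the separated molecules. A different treatment of the low modes gives a 24.3 kcal/mol barrier at ωB97M-V/def2-TZVP//B3LYP-D3(BJ)/def2-SVP in the gas phase, in free energy (low modes after Grimme, 1 atm), above the separated molecules. The last turn concerns the standard state. The standard state of a free energy for dissolved molecules is the reference concentration at which every species is counted. With the low modes treated as just described, the new standard state gives a 22.4 kcal/mol barrier at ωB97M-V/def2-TZVP//B3LYP-D3(BJ)/def2-SVP in the gas phase, in free energy (low modes after Grimme, 1 M), above the separated molecules. The harmonic treatment at that standard state gives a 21.4 kcal/mol barrier at ωB97M-V/def2-TZVP//B3LYP-D3(BJ)/def2-SVP in the gas phase, in free energy (harmonic, 1 M), above the separated molecules.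

Now the starting point. The two partners can also form a complex, and that minimum at the reactant end of the path is a second zero. From there the step has a 15.5 kcal/mol barrier at ωB97M-V/def2-TZVP//B3LYP-D3(BJ)/def2-SVP in the gas phase, in electronic energy, above the complex of the two partners. The same minimum also yields a 17.3 kcal/mol barrier at ωB97M-V/def2-TZVP//B3LYP-D3(BJ)/def2-SVP in the gas phase, in free energy (low modes after Grimme, 1 M), above the complex of the two partners. How far apart do the two zeros lie? Counted from the complex of the two partners the barrier in electronic energy at B3LYP-D3(BJ)/def2-SVP in the gas phase is 9.7 kcal/mol higher than counted from the separated molecules. The depth of the complex is no sharp number here: in a double-zeta basis close partners borrow each other's basis functions, and that lowers both the complex and the transition state by a few kcal/mol against the separated molecules.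

Where does the step lead? It ends at the ring `COC(=O)CN1CC=C(c2ccc(Cl)cc2)O1`. The path has a reaction energy of -46.6 kcal/mol at B3LYP-D3(BJ)/def2-SVP in the gas phase, in electronic energy, between the minima at the two ends of the path. The step has a reaction energy of -49.6 kcal/mol at ωB97M-V/def2-TZVP//B3LYP-D3(BJ)/def2-SVP in the gas phase, in electronic energy, between the minima at the two ends of the path.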